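How high is the barrier here? Begin with the drawing: `C1NC[CH2:1][N:2]([CH2:6]1)[C:3]([C@H:5](NC(c1occc1)=O)[CH2:7]CN)=[O:4]`. You see C3 carrying O4 and bonded to N2, which sits in a six-membered ring with a second nitrogen on the opposite side; C1 and C6 are the ring carbons beside N2. On its other flank C3 is bonded to C5, which bears C7, the start of an aminoethyl arm, and also a nitrogen acylated by a furan carbonyl group. No bond forms or breaks: this is a rotation about the bond from carbon to nitrogen of a tertiary amide. The ring is the group that swings, and C5 with its substituents stands at the carbonyl end of that bond. Coordinates and energies were computed with a neural network potential, OrbMol v2. What does the drawing leave open? You can ask which ring carbon faces O4 at each end, what happens to the nitrogen on the way, what the bond itself does, and whether the neighbouring bond stays still.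

Which ring carbon faces O4? In the first minimum C1 stands on the side of O4, and in the second minimum C6 does. The torsion O4-C3-N2-C1 moves from about -5° in the first minimum to -65° at the saddle point and to about -160° in the second minimum. At the transition state the dihedral angle O4-C3-N2-C6 comes to 63°; it is about -165° in the first minimum and about 0° in the second minimum. Where do the ring carbons go in between? At the transition state C1 and C6 straddle the carbonyl plane and lean toward O4. Does the nitrogen hold its shape? The total of the bond angles around N2 is 358° in the first minimum, about 335° at the saddle and 357° in the second minimum. And what does the bond itself do? In the first minimum C3-N2 is 1.36 Å, at the transition state 1.44 Å, in the second minimum 1.36 Å. C3-O4 moves from 1.22 Å in the first minimum to 1.21 Å at the saddle and to 1.22 Å in the second minimum. Does the neighbouring bond stay still? C5-C3 turns as well on the way. The dihedral angle C7-C5-C3-O4 moves from about -25° in the first minimum to 91° at the saddle and to about 100° in the second minimum.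

OrbMol v2 mimics ωB97M-V in def2-TZVPD. Now you can turn to the energies. Gas-phase electronic energy is meant, counted from the starting minimum, unless noted. The path crosses a saddle point 17.4 kcal/mol above the start in electronic energy and carries a free energy barrier of 17.4 kcal/mol at 298 K and one atmosphere (low modes treated after Grimme). The barrier comes from one starting conformer. Counted from the start, the final form is 3.5 kcal/mol higher in electronic energy. In free energy at 298 K the end lies at 4.1 kcal/mol against the start. From there you face a return barrier of 13.9 kcal/mol in electronic energy. Only one of the two paths over the top was calculated.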